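Which bonds have to be made and which broken in this reaction: `C/[N:1]=[CH:8]/[C:2](C1CCC1)=[N+:7]=[N-:5]>>C[n:1]1[cH:8][c:2](C2CCC2)[n:7][n:5]1`?

Of the bonds between labelled atoms, none has to be broken outright and one has to be made: N1-N5. The step drawn here, read from left to right, is a ring closure of an alpha-diazoimine to a 1,2,3-triazole.

Start with the left side. The reactant is an open chain with a methyl group on N1. N1 is double-bonded to C8, and C8 carries one hydrogen and a single bond to C2. C2 bears a cyclobutyl group and is double-bonded to N7. N7 is double-bonded in turn to N5, the terminal atom of the chain, which has no other partner. N7 carries a formal positive charge and N5 a formal negative charge.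

Now the right side. The product is a neutral five-membered ring, the triazole, and its ring atoms run N1, C8, C2, N7, N5, with the new N1-N5 bond closing the circuit. Neither formal charge remains. Drawn with alternating bonds, the ring shows three further changes along the old chain: N1-C8 drops to a single bond, C8-C2 rises to a double bond, and C2-N7 drops to a single bond.

The comparison is of electronic energies in the gas phase; each reaction energy is taken between the reactant and the product, each at its lowest located minimum; the geometries come from B3LYP-D3(BJ)/def2-SVP and stay the same at both levels. For this step the calculation gives a reaction energy of -22.5 kcal/mol at B3LYP-D3(BJ)/def2-SVP and of -28.4 kcal/mol at ωB97M-V/def2-TZVP: the reaction energy shifts by -5.9 kcal/mol. For this class (92 counted steps), shifts run from -5.7 kcal/mol to -3.9 kcal/mol in eight cases of ten, with a median of -4.5 kcal/mol; among those counted, this step lies under that span. For a further step of this class, take 4.5 kcal/mol off the value at B3LYP-D3(BJ)/def2-SVP, and the result estimates that step's reaction energy at ωB97M-V/def2-TZVP, allowing 1.2 kcal/mol, that span's farthest reach from its median; the margin tells how well the one level can stand in for the other in this class, not how accurate either is. For this step the rule yields -22.5 kcal/mol less 4.5 kcal/mol, that is -27.0 kcal/mol; at ωB97M-V/def2-TZVP the calculation gives -28.4 kcal/mol; the two values lie 1.4 kcal/mol apart, outside the margin.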